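The question is which end of `C[N-:8][N+:1]#[C:7]C(F)(F)F` bonds to which end of `CS(=O)(=O)/[CH:6]=[CH:5]/C`, and how the two orientations compare at their transition states.

In the first molecule as drawn, C7 carries the trifluoromethyl group, N8 carries a methyl group, and N1 stands between them. In the second molecule C5 and C6 are joined by a double bond; C6 carries the methylsulfonyl group and C5 carries a methyl group. Each molecule offers two reacting ends, and two orientations are open.

One orientation, the methylsulfonyl-bearing carbon at nitrogen path, is drawn as `C[N-:8][N+:1]#[C:7]C(F)(F)F.CS(=O)(=O)/[CH:6]=[CH:5]/C>>CS(=O)(=O)[C@@H:6]1[N:8](C)[N:1]=[C:7](C(F)(F)F)[C@H:5]1C`. Here C7-C5 forms and N8-C6 forms in the same step, giving `C[C@@H]1C(C(F)(F)F)=NN(C)[C@H]1S(C)(=O)=O`. The other orientation, the methylsulfonyl-bearing carbon at carbon path, is drawn as `C[N-:8][N+:1]#[C:7]C(F)(F)F.CS(=O)(=O)/[CH:6]=[CH:5]/C>>CS(=O)(=O)[C@@H:6]1[C:7](C(F)(F)F)=[N:1][N:8](C)[C@H:5]1C`. Here C7-C6 forms and N8-C5 forms in the same step, giving `C[C@H:5]1[C@H:6](S(C)(=O)=O)[C:7](C(F)(F)F)=[N:1][N:8]1C`. Both products hold a five-membered ring made of C5, C6, C7, N1 and N8, and C5-C6 drops to a single bond while N1-C7 drops from a triple to a double bond. The products differ in whether C6, with its methylsulfonyl group, is bonded to N8 or to C7.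

From the structures alone one would expect the occupied orbital of the first molecule to have its largest lobe on C7. One would expect the empty orbital of the second molecule to have its largest lobe on C5. The forecaster reasoned that matching these lobes would pair C7 with C5 and N8 with C6. The forecaster thought that a bond from C7 to C6 would bring the trifluoromethyl group up against the methylsulfonyl group. It reasoned that the rival orientation would bring the trifluoromethyl group only near a methyl group. The forecaster expected that the methylsulfonyl-bearing carbon at nitrogen path would have the lower barrier.

The level here is ωB97M-V/def2-TZVP//B3LYP-D3(BJ)/def2-SVP in the gas phase and the kind of energy electronic energy, save where another is named; a barrier is measured from the separated molecules. The blind forecast that the methylsulfonyl-bearing carbon at nitrogen path would have the lower barrier does not hold: the barrier in electronic energy above the separated molecules at ωB97M-V/def2-TZVP//B3LYP-D3(BJ)/def2-SVP in the gas phase on the methylsulfonyl-bearing carbon at carbon path, 2.2 kcal/mol, and that on the methylsulfonyl-bearing carbon at nitrogen path, 2.4 kcal/mol, are about the same.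

Next comes the state of the new bonds at each saddle point. The charges are IAO charges and the bond orders are of Wiberg's kind, in the IAO basis, at B3LYP-D3(BJ)/def2-SVP. The transition state is early in both paths. In the pairing of C7 with C5 and N8 with C6, C7-C5 has made 29% of its change in bond order at the transition state of the methylsulfonyl-bearing carbon at nitrogen path, and N8-C6 has made 19% of its change in bond order.

In the rival pairing the reacting atoms form a ring of five atoms at the transition state. For that pairing, C7-C6 has made 23% of its change in bond order at the transition state of the methylsulfonyl-bearing carbon at carbon path, and N8-C5 has made 24% of its change in bond order. At the transition state of the methylsulfonyl-bearing carbon at carbon path, N8-C5 and C7-C6 are about equally far along.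

Turning to the gap between the two paths, the barrier in electronic energy above the separated molecules at ωB97M-V/def2-TZVP//B3LYP-D3(BJ)/def2-SVP in the gas phase of the methylsulfonyl-bearing carbon at nitrogen path and that of the methylsulfonyl-bearing carbon at carbon path lie 0.2 kcal/mol apart, which counts as about the same. The methylsulfonyl-bearing carbon at carbon path and the methylsulfonyl-bearing carbon at nitrogen path lie too close to name a winner.

What remains is how charge is spread over the reacting atoms, taken one at a time. At the trifluoromethyl end, the charge on C7 at the transition state of the methylsulfonyl-bearing carbon at carbon path, -0.05 e, and that at the transition state of the methylsulfonyl-bearing carbon at nitrogen path, -0.07 e, are about the same. At the methyl-bearing nitrogen end, the charge on N8 at the transition state of the methylsulfonyl-bearing carbon at carbon path, -0.17 e, is more negative than that at the transition state of the methylsulfonyl-bearing carbon at nitrogen path, -0.14 e. The two carbons of the double bond carry -0.42 e on C6 at the transition state of the methylsulfonyl-bearing carbon at nitrogen path and -0.10 e on C5. The same two atoms carry -0.40 e on C6 at the transition state of the methylsulfonyl-bearing carbon at carbon path and -0.10 e on C5.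

The two products come next, each reached from the same separated molecules: the reaction energy in electronic energy between the separate, relaxed molecules of the two sides at ωB97M-V/def2-TZVP//B3LYP-D3(BJ)/def2-SVP in the gas phase on the methylsulfonyl-bearing carbon at carbon path, -73.1 kcal/mol, and that on the methylsulfonyl-bearing carbon at nitrogen path, -73.4 kcal/mol, are about the same. One further pair of barriers remains: the barrier in electronic energy above the separated molecules at B3LYP-D3(BJ)/def2-SVP in the gas phase on the methylsulfonyl-bearing carbon at carbon path, -5.2 kcal/mol, and that on the methylsulfonyl-bearing carbon at nitrogen path, -5.7 kcal/mol, are about the same.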